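The question is what this step makes of its two molecules, and how far and which way its reaction energy is corrected. In `[CH:4]#[N+:8][CH2-:6]` the terminal carbon C4 bears one hydrogen and is triple-bonded to N8, which carries a formal positive charge; the methylene end C6 carries a formal negative charge. In `CO[C@H](C)[CH:2]=[O:9]` the aldehyde carbon C2 is double-bonded to O9 and stands next to a stereocentre bearing a methoxy group and a methyl group. The product side holds one molecule, `CO[C@H](C)[C@H:2]1[CH:4]=[N:8][CH2:6][O:9]1`. The step drawn here, read from left to right, is a 1,3-dipolar cycloaddition of a nitrile ylide to a carbonyl group. This product has a five-membered ring with one oxygen and one nitrogen in it. C4-C2 is a new bond, and C6-O9 is a new bond. C2-O9 drops to a single bond. The carbon-nitrogen triple bond of the first molecule is a double bond in the product, whose drawing has no formal charges. C2 is a new stereocentre.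

Both reaction energies are taken between the separate, relaxed molecules of the two sides, the reactant side's energy being taken off the product side's; a single level serves throughout, B3LYP-D3(BJ)/def2-SVP in the gas phase, for geometries and harmonic frequencies too; throughout this class two molecules become one. This step's reaction energy: -57.3 kcal/mol in electronic energy, -50.6 kcal/mol with zero-point energy; the correction is +6.7 kcal/mol. Zero-point energy is what vibrations hold even at absolute zero; where two molecules join, part of their translation and rotation turns into new vibrations, which add to the product side's zero-point energy. Class aside, over 22,029 computed steps in which two molecules become one, none larger than 28 non-hydrogen atoms, the corrections have their median at +4.5 kcal/mol; +3.4 kcal/mol to +5.6 kcal/mol holds four in five; for a step whose class is not counted, that gives: electronic reaction energy plus 4.5 kcal/mol, margin 1.1 kcal/mol. That count is mostly of cycloadditions, though, and a whole class of any kind can lie outside its margin. The 51 steps counted for this class have their median correction at +6.0 kcal/mol, and four in five of the corrections lie between +5.6 kcal/mol and +6.6 kcal/mol; this step's own correction lies over that range. Knowing the class sharpens the estimate: add 6.0 kcal/mol to the electronic reaction energy of a further step to reach the one with zero-point energy, margin 0.6 kcal/mol, that range's farthest reach from its median; the margins told here describe the correction's spread, not the reaction energy's accuracy. Worked on this step, the rule by the count of molecules gives -52.8 kcal/mol; computed: -50.6 kcal/mol; 2.2 kcal/mol apart, outside the count's margin of 1.1 kcal/mol. By the class's rule the estimate is -57.3 kcal/mol plus 6.0 kcal/mol, or -51.3 kcal/mol: a gap of 0.7 kcal/mol to the computed -50.6 kcal/mol, outside that rule's margin of 0.6 kcal/mol; on this step the class's rule is the closer of the two.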